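`C[C:8]#[N+:4][S-:1].C[C:5](C)=[CH:3]C=O>>C[C:8]1=[N:4][S:1][C:5](C)(C)[C@H:3]1C=O`

`C[C:8]#[N+:4][S-:1].C[C:5](C)=[CH:3]C1CC1>>C[C:8]1=[N:4][S:1][C:5](C)(C)[C@@H:3]1C1CC1`

Each of the two reactions drawn here, read from left to right, is a 1,3-dipolar cycloaddition of a nitrile sulfide to an alkene.

The formyl member and the cyclopropyl member differ in one group, the one on C3 of the alkene: a formyl group in the one, a cyclopropyl group in the other. The nitrile sulfide is the same in both: a methyl group on C8, C8 triply bonded to N4, and N4 bonded to S1, with a formal positive charge on N4 and a formal negative charge on S1. The alkene is also the same apart from that group: C5 carries two methyl groups and is double-bonded to C3, and C3 carries one hydrogen. In both members two bonds form, C8-C3 and S1-C5. C3-C5 drops to a single bond, and C8-N4 is drawn as a double bond on the product side. The varied group stands directly on a reacting atom: C3, one end of the new C8-C3 bond. Each product is a five-membered ring holding one sulfur atom and one nitrogen atom, bonded to each other. In that ring, C8 keeps its methyl group, C5 keeps its two methyl groups, and C3 holds the varied group beside its hydrogen.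

The geometries come from B3LYP-D3(BJ)/def2-SVP for both kinds of energy, the harmonic frequencies from the same level; every barrier below is computed at B3LYP-D3(BJ)/def2-SVP in the gas phase; no lower barrier is named where the two lie within 1.0 kcal/mol; either member's barrier starts from the separated molecules; the free energies are for 298.15 K, each molecule taken as an ideal gas at 1 atm; two freely moving molecules have become one body at the saddle point, which trades translation and rotation for vibration, and the free energy counts this trade where the electronic energy does not.

In electronic energy the barrier is 2.8 kcal/mol for the formyl member and 7.4 kcal/mol for the cyclopropyl member, a gap of 4.6 kcal/mol with the formyl member as the lower.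

In free energy, the formyl member has a barrier of 16.5 kcal/mol and the cyclopropyl member one of 20.2 kcal/mol: the formyl member has the lower one, by 3.7 kcal/mol.

Going from electronic energy to free energy, the barrier of the formyl member moves by +13.7 kcal/mol, that of the cyclopropyl member by +12.8 kcal/mol; taken as the cyclopropyl member's barrier less the formyl member's, the gap is +4.6 kcal/mol in electronic energy and +3.7 kcal/mol in free energy, a move of 0.9 kcal/mol.

Among 522 counted pairs that 364 reactions of the class form, a barrier's move has a median size of 13.0 kcal/mol, a gap's move one of 0.5 kcal/mol, and eight of ten gaps move by no more than 1.0 kcal/mol; counted over the 284 pairs whose gap is called in electronic energy: the same order in free energy in 229, the other order in 1, too close to call in 54; the count holds this pair too.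

Should a further pair of this class come up, the gap in free energy is usually found within 1.0 kcal/mol of the gap in electronic energy; against a gap's 0.5 kcal/mol, a barrier's own median move is 13.0 kcal/mol: twice as much or more; none of these numbers says how accurate the harmonic treatment is.

Worked on this pair: a move of 0.9 kcal/mol, within the 1.0 kcal/mol that eight of ten keep; the formyl member has the lower barrier in electronic energy and in free energy alike: the order holds.

How often such an estimate holds was counted on some computed cases of the class; for further cases it may hold less often.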